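Let us start with what sits on the atoms that react. In `COC(=O)[CH:8]=[N+:9]=[N-:3]` the carbon C8 carries one hydrogen and the methyl ester group, and it is joined to N9, which is joined in turn to the terminal N3. In `CC(=O)N=[C:4]=[S:7]` the carbon C4 stands between S7 and a nitrogen that bears the acetyl group.

On the board the whole step reads `COC(=O)[CH:8]=[N+:9]=[N-:3].CC(=O)N=[C:4]=[S:7]>>COC(=O)[C@@H:8]1[N:9]=[N:3]/[C:4](=N\C(C)=O)[S:7]1`. Two bonds form: C8-S7 and N3-C4. So a ring closes through C8, N9, N3, C4 and S7. C8-N9 drops to a single bond, and S7-C4 drops to a single bond. The step drawn here, read from left to right, is a 1,3-dipolar cycloaddition of a diazo compound to an isothiocyanate. This way round at the carbon-sulfur double bond is one of several ways in which these two partners could add: at either double bond of the isothiocyanate group, and either way round at each; calculation alone does not settle which way such partners take in an experiment.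

The calculation locates the saddle point and the minima on both sides by optimisation at B3LYP-D3(BJ)/def2-SVP in the gas phase, and every other level we use here is a single point on those geometries. At the saddle point the reacting atoms form a ring of five atoms, and the ester group on C8 is s-trans.

So we have three questions for the board. How high is this saddle point, level by level? What reaction energy does each level give? And how far does each barrier stand from the one at the geometry's own level?

Let us fix our convention: energies are given in electronic energy at B3LYP-D3(BJ)/def2-SVP in the gas phase and a barrier is counted from the separated molecules, unless something else is named. Our starting entry is a barrier that comes to 24.7 kcal/mol in electronic energy above the separated molecules at B3LYP-D3(BJ)/def2-SVP in the gas phase. The first of the single points gives a barrier that comes to 26.1 kcal/mol in electronic energy above the separated molecules at M06-2X/6-31G(d)//B3LYP-D3(BJ)/def2-SVP in the gas phase. Keeping that name and changing the basis set, we write up a barrier that comes to 29.4 kcal/mol in electronic energy above the separated molecules at M06-2X/def2-TZVP//B3LYP-D3(BJ)/def2-SVP in the gas phase. The next name on our list brings a barrier that comes to 28.4 kcal/mol in electronic energy above the separated molecules at ωB97X-D/6-311+G(d,p)//B3LYP-D3(BJ)/def2-SVP in the gas phase. With its second basis set we reach a barrier that comes to 30.2 kcal/mol in electronic energy above the separated molecules at ωB97X-D/def2-TZVP//B3LYP-D3(BJ)/def2-SVP in the gas phase.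

Now we turn to the two ends of the step. The geometry's own level puts down a -3.4 kcal/mol reaction energy in electronic energy between the separate, relaxed molecules of the two sides at B3LYP-D3(BJ)/def2-SVP in the gas phase. Beneath that we write a -10.9 kcal/mol reaction energy in electronic energy between the separate, relaxed molecules of the two sides at M06-2X/6-31G(d)//B3LYP-D3(BJ)/def2-SVP in the gas phase. The entry beside it is a -5.9 kcal/mol reaction energy in electronic energy between the separate, relaxed molecules of the two sides at M06-2X/def2-TZVP//B3LYP-D3(BJ)/def2-SVP in the gas phase. For the second name we have a -8.1 kcal/mol reaction energy in electronic energy between the separate, relaxed molecules of the two sides at ωB97X-D/6-311+G(d,p)//B3LYP-D3(BJ)/def2-SVP in the gas phase. Our list of reaction energies closes with a -6.6 kcal/mol reaction energy in electronic energy between the separate, relaxed molecules of the two sides at ωB97X-D/def2-TZVP//B3LYP-D3(BJ)/def2-SVP in the gas phase.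

Back to the barriers, to take each level against the geometry's own, in the same order. In electronic energy in the gas phase, the change from B3LYP-D3(BJ)/def2-SVP to M06-2X/6-31G(d)//B3LYP-D3(BJ)/def2-SVP raises the barrier, counted from the separated molecules, by 1.4 kcal/mol. Taking the next line on the board, in electronic energy in the gas phase, the change from B3LYP-D3(BJ)/def2-SVP to M06-2X/def2-TZVP//B3LYP-D3(BJ)/def2-SVP raises the barrier, counted from the separated molecules, by 4.7 kcal/mol. On the line below, in electronic energy in the gas phase, the change from B3LYP-D3(BJ)/def2-SVP to ωB97X-D/6-311+G(d,p)//B3LYP-D3(BJ)/def2-SVP raises the barrier, counted from the separated molecules, by 3.7 kcal/mol. And on the closing line, in electronic energy in the gas phase, the change from B3LYP-D3(BJ)/def2-SVP to ωB97X-D/def2-TZVP//B3LYP-D3(BJ)/def2-SVP raises the barrier, counted from the separated molecules, by 5.5 kcal/mol.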